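`CO[C@@H:1]1[CH:7]=[C:5](C(C)C)[C:9]1=O>>CO/[CH:1]=[CH:7]\[C:5](C(C)C)=[C:9]=O`

`CO[C@@H:1]1[CH:7]=[C:5](c2ccoc2)[C:9]1=O>>CO/[CH:1]=[CH:7]\[C:5](c1ccoc1)=[C:9]=O`

Taken from left to right as drawn, the one reaction is an electrocyclic ring opening of a cyclobutenone to a vinylketene and so is the other.

The isopropyl member and the 3-furyl member share one core on the left-hand side: a four-membered ring of carbon atoms with a ketone carbonyl, one ring double bond and a methoxy group on the remaining ring carbon. On that side C1 carries the methoxy group and one hydrogen, C9 is the carbonyl carbon, and C5 and C7 are the two ends of the ring double bond. The right-hand side of each member is an open chain: the methoxy group on C1, then C7, then C5, then C9 with its oxygen. In both members C9-C1 breaks and the four-membered ring is gone. C7-C1 rises to a double bond, C9-C5 rises to a double bond, and C5-C7 drops to a single bond. The chain therefore ends in a ketene unit. The one group that is changed stands on C5: an isopropyl group in the isopropyl member, a 3-furyl group in the 3-furyl member. C5 is an atom whose bonds change, and the group stands directly on it on both sides, on a ring carbon at the left and on the inner ketene carbon at the right.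

The four reaction energies are electronic energies, computed for the gas phase; two reaction energies within 1.0 kcal/mol of each other are too close to call; otherwise the more negative one is named as the lower; right-hand side less left-hand side, taken between the reactant and the product, each at its lowest located minimum: that is either member's reaction energy; the same structures, those optimised at B3LYP-D3(BJ)/def2-SVP, are used at both levels.

At B3LYP/def2-SVP the isopropyl member shows a reaction energy of -4.1 kcal/mol, the 3-furyl member one of -2.4 kcal/mol, so that the isopropyl member lies 1.7 kcal/mol lower.

For the reaction energy at B3LYP-D3(BJ)/def2-SVP the calculation returns -4.6 kcal/mol for the isopropyl member and -2.9 kcal/mol for the 3-furyl member; the isopropyl member's reaction energy is the lower of the two, by 1.7 kcal/mol.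

On paper, the 3-furyl member's reaction forwards and the isopropyl member's backwards add up to an exchange, whose energy is the 3-furyl member's reaction energy less the isopropyl member's.

As the level changes, the isopropyl member's reaction energy shifts by -0.5 kcal/mol, the 3-furyl member's by -0.5 kcal/mol: the difference stays at +1.7 kcal/mol, the same to the tenth.

For this class the count runs over 350 pairs, which draw on 307 reactions: the median shift of a reaction energy is 0.6 kcal/mol in size, the median change of a difference 0.4 kcal/mol; eight in ten differences change by 0.8 kcal/mol or less; of 253 pairs with a lower member at B3LYP/def2-SVP, that member is still the lower at B3LYP-D3(BJ)/def2-SVP in 238, the other one in none, and the call is too close in 15; this pair was itself counted.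

Looking ahead to the next pair of this class, no correction is applied: the difference at B3LYP/def2-SVP is taken over at B3LYP-D3(BJ)/def2-SVP, and eight times out of ten that misses by 0.8 kcal/mol or less; the ranking is kept in 238 of 253 ranked pairs; the 0.4 kcal/mol of a difference compares with 0.6 kcal/mol for a reaction energy on its own: larger, though not double; the 0.8 kcal/mol reflects how the differences scatter, not how accurate either level is.

The rule holds exactly here: the difference is the same to the tenth at both settings; and the isopropyl member keeps the lower reaction energy from B3LYP/def2-SVP to B3LYP-D3(BJ)/def2-SVP.

How often such an estimate holds was counted on some computed cases of the class; for further cases it may hold less often.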